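In `C/[CH:4]=[CH:8]\[CH:5](N)[CH2:3][NH2:6]>>C[CH2:4]/[CH:8]=[CH:5]\N.[NH:6]=[CH2:3]`, C4-H6 forms, N6-H6 breaks and C5-C3 breaks. In this step, as in every member of its class, a carbon-hydrogen bond forms, a carbon-carbon bond breaks, a hydrogen-nitrogen bond breaks, a carbon-carbon single bond becomes a double bond, a carbon-nitrogen single bond becomes a double bond and a carbon-carbon double bond becomes a single bond; the members are steps that start from one molecule, all from two public data sets and recomputed here. The sorting looks at the changing bonds and at which of them share an atom, at nothing beyond in the molecule; the members hold up to 10 non-hydrogen atoms.

The reactant is a single open-chain diamine of five carbons. Its carbon chain links a methyl group to C4, C4 to C8 by a double bond, C8 to C5, and C5 to C3. C4 and C8 bear one hydrogen each. C5 bears an amino group and one hydrogen. C3 bears two hydrogens and N6, which is the nitrogen of a second amino group, and H6 is one of the two hydrogens on N6. The reacting atoms are H6, N6, C3, C5, C8 and C4, and at the saddle point they form a ring of six atoms. C5-C3 is the bond between the two carbons that bear nitrogen. C3-N6 rises to a double bond, giving methanimine, in which N6 bears one hydrogen and C3 bears two. C5-C8 rises to a double bond and C8-C4 drops to a single bond, giving an enamine of four carbons: the amino group stands on the double-bonded C5, and C4 is a methylene carbon bearing the former H6 and joined to the methyl group.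

In this class one molecule passes through the saddle point; level, geometries and harmonic frequencies: B3LYP-D3(BJ)/def2-SVP; an ideal gas, 298.15 K, 1 atm; barriers count from the minimum at the reactant end of the path. Three terms lead from the electronic barrier to the free energy of activation: zero-point energy, thermal enthalpy, and minus the temperature times the entropy, each as a change. -3.9 kcal/mol: that is the correction of this step, whose barrier is 43.7 kcal/mol in electronic energy and 39.8 kcal/mol in free energy. Over 44 counted steps of the class: a median correction of -4.2 kcal/mol, -5.0 kcal/mol to -2.7 kcal/mol for four in five; this step's correction lies inside that range. To estimate a further step of this class, take 4.2 kcal/mol off its electronic barrier and expect to be within 1.5 kcal/mol, as for at least four in five counted steps. For this step the median correction gives 39.5 kcal/mol, the computed barrier 39.8 kcal/mol: a gap of 0.3 kcal/mol, inside the margin. B3LYP-D3(BJ)/def2-SVP puts this step's electronic barrier too low: on the same geometries ωB97M-V/def2-TZVP gives 52.9 kcal/mol.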